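The reaction as drawn is `COC(=O)C[N+:5](=[CH2:3])[O-:7].CC(=O)O[CH:2]=[CH2:8]>>COC(=O)C[N:5]1[CH2:3][CH2:8][C@@H:2](OC(C)=O)[O:7]1`. C3 of the nitrone is a bare methylene end, double-bonded to N5. N5 also bears O7, which carries the negative charge, and a methylene group that links it to the methyl ester. On the alkene, C2 carries the acetoxy group through its oxygen, while C8 is a methylene end. As drawn, from left to right, this step is a 1,3-dipolar cycloaddition of a nitrone to an alkene. C3-C8 and O7-C2 are the two bonds that form; C3-N5 and C8-C2 each drop to a single bond. The product ring has five atoms, N5, C3, C8, C2 and O7, with the acetoxy group on C2, the carbon next to O7. How high should the climb to the saddle point be? The forecaster reasoned that the barrier should reflect an unhindered nitrone carbon meeting an electron-rich but unactivated alkene. The forecaster thought that the ester, one carbon removed from N5, would only mildly lower the frontier orbitals of the nitrone. The forecaster expected energy to be released, because one carbon-carbon pi bond and the nitrogen-oxygen dipole would give way to two sigma bonds and a saturated ring. It thought that the cost of the new ring would offset only part of this. For the numbers, here the level is ωB97M-V/def2-TZVP//B3LYP-D3(BJ)/def2-SVP in the gas phase, energies are told in electronic energy and a barrier is measured from the separated molecules, save where something else is named. This step's numbers are for its endo transition state. The calculation arrives at a barrier that comes to 13.3 kcal/mol above the separated molecules, in electronic energy at ωB97M-V/def2-TZVP//B3LYP-D3(BJ)/def2-SVP in the gas phase. The blind forecast of 15.5 kcal/mol for the barrier in electronic energy above the separated molecules at ωB97M-V/def2-TZVP//B3LYP-D3(BJ)/def2-SVP in the gas phase lies 2.2 kcal/mol over the calculated value. Other levels come next. Keeping the structures of the saddle point and of the minima on both sides as B3LYP-D3(BJ)/def2-SVP gave them, the barrier in electronic energy above the separated molecules in the gas phase is 5.5 kcal/mol at B3LYP-D3(BJ)/def2-SVP, 11.8 kcal/mol at B3LYP-D3(BJ)/def2-TZVP, 11.8 kcal/mol at M06-2X/6-311+G(d,p) and 13.3 kcal/mol at ωB97M-V/def2-TZVP. Shift by shift, in electronic energy in the gas phase, the change from B3LYP-D3(BJ)/def2-SVP to B3LYP-D3(BJ)/def2-TZVP//B3LYP-D3(BJ)/def2-SVP raises the barrier, counted from the separated molecules, by 6.3 kcal/mol. Alongside it, in electronic energy in the gas phase, the change from B3LYP-D3(BJ)/def2-SVP to M06-2X/6-311+G(d,p)//B3LYP-D3(BJ)/def2-SVP raises the barrier, counted from the separated molecules, by 6.3 kcal/mol. The path ends with a reaction energy that comes to -34.5 kcal/mol between the minima at the two ends of the path, in electronic energy at ωB97M-V/def2-TZVP//B3LYP-D3(BJ)/def2-SVP in the gas phase. Its two ends also carry a reaction energy that comes to -28.4 kcal/mol between the minima at the two ends of the path, in electronic energy at B3LYP-D3(BJ)/def2-SVP in the gas phase. The separated molecules stand at a reaction energy that comes to -42.8 kcal/mol between the separate, relaxed molecules of the two sides, in electronic energy at ωB97M-V/def2-TZVP//B3LYP-D3(BJ)/def2-SVP in the gas phase. The blind forecast of -34.0 kcal/mol for the reaction energy in electronic energy between the separate, relaxed molecules of the two sides at ωB97M-V/def2-TZVP//B3LYP-D3(BJ)/def2-SVP in the gas phase lies 8.8 kcal/mol over the calculated value.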